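Two reactions stand side by side here: the tert-butyl member, `CC(C)(C)/[CH:6]=[CH:8]\[CH2:5][N:1]=[N+:4]=[N-:9]>>CC(C)(C)[C@H:6]([CH:8]=[CH2:5])[N:9]=[N+:4]=[N-:1]`, and the 4-pyridyl member, `c1cc(/[CH:6]=[CH:8]\[CH2:5][N:1]=[N+:4]=[N-:9])ccn1>>c1cc([C@@H:6]([N:9]=[N+:4]=[N-:1])[CH:8]=[CH2:5])ccn1`. The two reactions drawn here belong to one class: read from left to right, each is a [3,3]-sigmatropic shift of an allylic azide (Winstein rearrangement).

Both members share the same reacting skeleton: an azide chain running N1, N4, N9, joined through N1 to the methylene carbon C5, which is bonded to C8, and C8 is double-bonded to C6. In both reactions N9-C6 forms and N1-C5 breaks. In the same step, C5-C8 rises to a double bond and C8-C6 drops to a single bond. The three nitrogens remain linked in the same sequence, and the azide ends up attached through N9, the atom that stood at its open end. The one group that differs sits directly on C6, an atom that gains a bond. In the tert-butyl member, C6 carries a quaternary carbon bearing three methyl groups; in the 4-pyridyl member, it carries a ring carbon. The 4-pyridyl group is a six-membered ring whose nitrogen stands opposite the carbon of attachment. Each product has a terminal vinyl group, with C8 double-bonded to C5. That vinyl group is attached to C6, which also holds N9, one hydrogen and the group of its member, and C6 is drawn as a stereocentre of one configuration.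

The two barriers have the same kind of zero: the reactant at its lowest located minimum; the level B3LYP-D3(BJ)/def2-SVP and the gas phase apply to every barrier here; no structure is optimised anew for the other kind of energy: geometries and harmonic frequencies are those of B3LYP-D3(BJ)/def2-SVP; which barrier is the lower is said only for gaps over 1.0 kcal/mol; for the free energies every molecule counts as an ideal gas at 1 atm and 298.15 K. In electronic energy, the tert-butyl member has a barrier of 24.3 kcal/mol and the 4-pyridyl member one of 26.8 kcal/mol; the tert-butyl member's is the lower by 2.5 kcal/mol. The tert-butyl member comes to a barrier of 24.2 kcal/mol in free energy, the 4-pyridyl member to one of 26.5 kcal/mol: the tert-butyl member has the lower barrier, by 2.3 kcal/mol. The change from electronic energy to free energy moves the tert-butyl member's barrier by -0.1 kcal/mol and the 4-pyridyl member's by -0.3 kcal/mol; the gap between the two, counted as the 4-pyridyl member's barrier less the tert-butyl member's, changes from +2.5 kcal/mol to +2.3 kcal/mol, by 0.2 kcal/mol. Taking the counted pairs of the class together, 107 pairs of 83 reactions, a gap moves by 0.3 kcal/mol in the median where a barrier moves by 0.1 kcal/mol (sizes alone), and by 0.6 kcal/mol or less in eight pairs of ten; 93 of the pairs have a gap that is called in electronic energy: in free energy the order is kept in 88 of these, turned round in none and too close to call in 5; the count takes in this pair too. With a further pair of the class in view, the gap in free energy is usually found within 0.6 kcal/mol of the gap in electronic energy; a single barrier moves no further here than a gap: 0.1 kcal/mol in the median against 0.3 kcal/mol; these numbers leave aside how near the harmonic treatment comes to the truth. Worked on this pair: a move of 0.2 kcal/mol, within the allowance of 0.6 kcal/mol; the pair's order holds: the tert-butyl member has the lower barrier in electronic energy and in free energy.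

How often such an estimate holds was counted on some computed cases of the class; for further cases it may hold less often.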